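The bonds to be made and broken are named by the labels of the reaction as drawn, `C[Si](C)(C)C[C:8]1=[CH:3][C:7](=O)[C@H:5]1Cl>>C[Si](C)(C)C/[C:8]([CH:3]=[C:7]=O)=[CH:5]/Cl`. As drawn, from left to right, this step is an electrocyclic ring opening of a cyclobutenone to a vinylketene. C7-C5 is the one bond that breaks, and it is a ring bond. The reactant holds a four-membered ring of four carbon atoms, C8, C3, C7 and C5, with C3 and C8 joined by the ring's double bond. C7 is the carbonyl carbon: it bears the exocyclic oxygen and links C3 to C5. C5 is the ring's saturated carbon and its one stereocentre, drawn with a defined configuration; it bears a chlorine atom and a hydrogen atom. C3 bears a hydrogen atom. C8 bears a trimethylsilylmethyl group, in which a methylene carbon joins C8 to the silicon atom; that silicon carries three methyl groups, and none of the bonds of this group change between the two structures. Cutting C7-C5 leaves C7 and C5 as the two ends of an open chain. At one end, C7-C3 rises to a double bond, and C7, still bearing its oxygen, now carries two double bonds, making the ketene unit. At the other end, C8-C5 rises to a double bond, and C5 becomes a terminal vinylic carbon with its chlorine and hydrogen. Between them, C3-C8 drops to a single bond, and the stereocentre at C5 is gone. Across the new C8-C5 double bond, the structure as drawn places the chlorine atom trans to the trimethylsilylmethyl group. Geometries from B3LYP-D3(BJ)/def2-SVP; on them electronic energies in the gas phase, barriers from the reactant at its lowest located minimum. The barrier of this step: 34.9 kcal/mol at M06-2X/def2-TZVP; 35.5 kcal/mol at ωB97M-V/def2-TZVP; the move, +0.6 kcal/mol. Over 578 steps of the class, computed alike, that change has a median of +0.8 kcal/mol; its middle eight tenths run from +0.4 kcal/mol to +1.2 kcal/mol: this step lies inside that span. Add the class's median to a barrier at M06-2X/def2-TZVP: in eight of ten or more of these steps the sum lay within 0.4 kcal/mol of the barrier at ωB97M-V/def2-TZVP; on a next step of the class allow for as much. This step's own sum, 35.7 kcal/mol, misses its barrier at ωB97M-V/def2-TZVP by 0.2 kcal/mol: within the allowance.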